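An amino group sits on each carbon of the double bond in `N/[CH:7]=[C:4](\N)C[CH2:9][CH:2]=O`: one on C7, one on C4. Besides its amino group, C7 carries a hydrogen. C4 carries the chain, which runs through an unlabelled methylene carbon to the methylene carbon C9 and ends at C2, the carbon of an aldehyde group. The molecule is open-chain, with no ring as drawn. The step as drawn is `N/[CH:7]=[C:4](\N)C[CH2:9][CH:2]=O>>N[CH:7]([CH:2]=O)[C:4]1(N)C[CH2:9]1`. By its class are meant the steps of two public data sets, computed anew, that share its pattern of bonds formed, broken and changed in order between the same elements.

Which bonds change, and between which atoms? Two bonds form and one breaks, and a fourth bond changes its order. C9-C2 breaks, so the aldehyde carbon C2 parts from the methylene carbon C9. C2-C7 forms, a new bond from that same aldehyde carbon to the amino-bearing carbon C7. C9-C4 forms, a new bond from the methylene carbon to the other amino-bearing carbon. C4-C7 drops to a single bond. The aldehyde group thus passes from C9 to C7.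

What stays as drawn? Both amino groups remain on their carbons, and the carbon-oxygen double bond at C2 remains an aldehyde carbonyl.

How are the reacting atoms linked at the saddle point? C2, C4, C7 and C9 form a ring of four atoms there.

What is new in the product? `N[CH:7]([CH:2]=O)[C:4]1(N)C[CH2:9]1` holds a ring of three carbons, made up of C4, C9 and the unlabelled methylene carbon. C4 now bears its amino group on that ring, and C7, outside the ring, bears an amino group, a hydrogen and the aldehyde group.

Barriers from the minimum at the reactant end of the path, in electronic energy, in the gas phase, on geometries optimised at B3LYP-D3(BJ)/def2-SVP. Between M06-2X/def2-TZVP and ωB97M-V/def2-TZVP this step's barrier moves by -0.6 kcal/mol: from 53.4 kcal/mol to 52.8 kcal/mol. In its class, 256 steps computed alike, the same change comes to +0.8 kcal/mol in the median and to between -0.4 kcal/mol and +2.1 kcal/mol in eight of ten: this step lies under the lower end of that span. What to allow for on a next step of this class computed alike: 1.3 kcal/mol around the barrier at M06-2X/def2-TZVP with the class's median added, as in eight of ten or more of these steps. This step's own sum, 54.2 kcal/mol, misses its barrier at ωB97M-V/def2-TZVP by 1.4 kcal/mol: more than the allowance; taken as it is, the barrier at M06-2X/def2-TZVP misses that at ωB97M-V/def2-TZVP by 0.6 kcal/mol; this step is itself among the 256 steps counted.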